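In `[CH:3]#[N+:8][CH2-:7].CC(C)O[CH:1]=[C:9](C)C>>CC(C)O[C@H:1]1[CH:3]=[N:8][CH2:7][C:9]1(C)C` the bonds to be made are C3-C1 and C7-C9. No bond is drawn as breaking, and C1-C9 drops to a single bond. C3 is the terminal carbon of the nitrile ylide, triply bonded to N8, which bears the positive charge; C7 is the methylene end, which bears the negative charge. On the alkene side, C1 carries the isopropoxy group and one hydrogen, and C9 carries two methyl groups. C3 ends up joined to C1 and C7 to C9, so a five-membered ring closes through N8, with C3 and N8 doubly bonded in it. The drawn charges are gone in the product, where N8 and C7 are neutral. The step drawn here, read from left to right, is a 1,3-dipolar cycloaddition of a nitrile ylide to an alkene.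

How high the saddle point stands cannot be read from the drawing. The saddle point and the minima on both sides were optimised at B3LYP-D3(BJ)/def2-SVP, and each of the other levels named below is a single point on those geometries. Unless something else is named, an energy here is an electronic energy at B3LYP-D3(BJ)/def2-SVP in the gas phase and a barrier is counted from the separated molecules. What does a change of level do to the barrier of this one step? In which direction does each change go, and by how much? And what number does each level then assign?

Start with B3LYP/def2-SVP, which shares its basis set with the optimisation. In electronic energy in the gas phase, the change from B3LYP-D3(BJ)/def2-SVP to B3LYP/def2-SVP//B3LYP-D3(BJ)/def2-SVP raises the barrier, counted from the separated molecules, by 7.9 kcal/mol. Next, in electronic energy in the gas phase, the change from B3LYP-D3(BJ)/def2-SVP to PBE0-D3(BJ)/def2-TZVP//B3LYP-D3(BJ)/def2-SVP moves the barrier, counted from the separated molecules, by 0.7 kcal/mol: the two values count as about the same. Then, in electronic energy in the gas phase, the change from B3LYP-D3(BJ)/def2-SVP to ωB97M-V/def2-TZVP//B3LYP-D3(BJ)/def2-SVP raises the barrier, counted from the separated molecules, by 3.1 kcal/mol.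

With the direction and size of each shift in hand, what are the barriers themselves? In the calculation the step has a 9.0 kcal/mol barrier at B3LYP-D3(BJ)/def2-SVP in the gas phase, in electronic energy, above the separated molecules. In the order used for the shifts, the step next has a 16.9 kcal/mol barrier at B3LYP/def2-SVP//B3LYP-D3(BJ)/def2-SVP in the gas phase, in electronic energy, above the separated molecules. Then comes a 9.7 kcal/mol barrier at PBE0-D3(BJ)/def2-TZVP//B3LYP-D3(BJ)/def2-SVP in the gas phase, in electronic energy, above the separated molecules. The remaining level assigns it a 12.1 kcal/mol barrier at ωB97M-V/def2-TZVP//B3LYP-D3(BJ)/def2-SVP in the gas phase, in electronic energy, above the separated molecules.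

The other end of the path poses the same question: what number does each level give for the conversion of the separate molecules into the ring? The optimisation's level assigns the step a reaction energy of -63.7 kcal/mol at B3LYP-D3(BJ)/def2-SVP in the gas phase, in electronic energy, between the separate, relaxed molecules of the two sides. Next comes a reaction energy of -55.8 kcal/mol at B3LYP/def2-SVP//B3LYP-D3(BJ)/def2-SVP in the gas phase, in electronic energy, between the separate, relaxed molecules of the two sides. Then stands a reaction energy of -70.1 kcal/mol at PBE0-D3(BJ)/def2-TZVP//B3LYP-D3(BJ)/def2-SVP in the gas phase, in electronic energy, between the separate, relaxed molecules of the two sides. The remaining level gives a reaction energy of -71.4 kcal/mol at ωB97M-V/def2-TZVP//B3LYP-D3(BJ)/def2-SVP in the gas phase, in electronic energy, between the separate, relaxed molecules of the two sides.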